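Exam question: describe how the step `C[Se@@:3](=[O:5])[C:9](C)(CCCC#N)[CH3:2]>>C[Se:3][OH:5].C[C:9](CCCC#N)=[CH2:2]` runs from its reactant to its products, bond by bond.

Answer: at the reactant end of the path lies `C[Se@@:3](=[O:5])[C:9](C)([CH3:2])CCCC#N`. Its selenium atom Se3 carries a methyl group, the oxygen O5 through a drawn double bond, and the carbon C9. C9 has four neighbours: Se3, a methyl group, the methyl carbon C2, and a chain of three methylene groups that ends in a cyano group. H2 is one of the hydrogens on C2.

Comparing the two sides of the arrow, H2-O5 forms, H2-C2 breaks and C9-Se3 breaks. The right side holds two molecules. `C[Se:3][OH:5]` keeps Se3, its methyl group and O5, which now carries the former H2, and there Se3-O5 drops to a single bond. `[CH2:2]=[C:9](C)CCCC#N` keeps the cyano chain and the methyl group on C9, and there C2-C9 rises to a double bond.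

As drawn, from left to right, this step is a selenoxide syn elimination.

The setting, unless another is named: electronic energy, B3LYP-D3(BJ)/def2-SVP, the gas phase, with a barrier measured from the minimum at the reactant end of the path. The bond orders are of Wiberg's kind, in the IAO basis.

The atoms to watch on the climb are H2, with its two partners C2 and O5, and Se3 on C9. 25% of the way along the stretch of the path in which the bonds change, the electronic energy at B3LYP-D3(BJ)/def2-SVP in the gas phase lies 9.5 kcal/mol above the minimum at the reactant end of the path; H2-O5 measures 1.78 Å (bond order 0.10), H2-C2 measures 1.12 Å (0.83), C9-Se3 measures 2.38 Å (0.63).

Where does the transition state lie? The transition state comes at 50% of the stretch of the path in which the bonds change.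

How high does it stand? The calculation finds a barrier that comes to 15.6 kcal/mol above the minimum at the reactant end of the path, in electronic energy at B3LYP-D3(BJ)/def2-SVP in the gas phase. Beside it stands a barrier that comes to 23.5 kcal/mol above the minimum at the reactant end of the path, in electronic energy at ωB97M-V/def2-TZVP//B3LYP-D3(BJ)/def2-SVP in the gas phase.

Do the two bonds at H2 change together or one after the other? Along the path H2-C2 and H2-O5 change together.

How do these two bonds stand against each other at the transition state? H2-C2 and H2-O5 are about equally far along at the transition state.

And C9-Se3 against H2-C2? At the transition state, C9-Se3 and H2-C2 are about equally far along.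

By which point on the path has each of the three bonds reached the middle of its change? H2-O5 has made half of its change by 51% of the stretch of the path in which the bonds change, H2-C2 has made half of its change by 51% of that stretch, and C9-Se3 has made half of its change by 50% of that stretch.

How far have the three bonds come at the transition state? The three forming and breaking bonds have made 45% of their change in bond order at the transition state, on average: by that measure (under 40% early, over 60% late) it is central; where it lies on the way, in per cent of the stretch, is another measure.

The path has a single stage.

Past the transition state, the atoms to watch are again H2, now on its way to O5, and Se3 on its way from C9. 98% of the way along the stretch of the path in which the bonds change, the electronic energy at B3LYP-D3(BJ)/def2-SVP in the gas phase lies 1.8 kcal/mol below the minimum at the reactant end of the path; H2-O5 measures 0.98 Å (bond order 0.80), H2-C2 measures 1.93 Å (0.07), C9-Se3 measures 2.90 Å (0.07).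

The path goes on beyond the point at 98% of that stretch: the energy there is still 6.2 kcal/mol above the minimum at the product end of the path. The calculation gives a reaction energy that comes to -8.0 kcal/mol between the minima at the two ends of the path, in electronic energy at B3LYP-D3(BJ)/def2-SVP in the gas phase.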